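`CC(=O)[C:1]#[N+:6][O-:8].OC[C:5]#[CH:2]`

Student: When these two molecules close to the isoxazole, what happens along the way, and where does the top of the hill lie?

Tutor: Start with the ring of atoms in which the bonds change. It has five members: C1, N6 and O8 from one partner, C2 and C5 from the other. Written out, the reaction is `CC(=O)[C:1]#[N+:6][O-:8].OC[C:5]#[CH:2]>>CC(=O)[c:1]1[n:6][o:8][cH:2][c:5]1CO`. The three-atom partner is `CC(=O)[C:1]#[N+:6][O-:8]`. Its C1 carries the acetyl group and is drawn with a triple bond to N6, N6 bears a formal positive charge, and O8 at the end bears a formal negative one. The two-atom partner is `OC[C:5]#[CH:2]`, an alkyne in which C5 carries the hydroxymethyl group and C2 carries only a hydrogen.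

Now read off the product, `CC(=O)[c:1]1[n:6][o:8][cH:2][c:5]1CO`. C1 is joined to C5, and O8 is joined to C2. Two bonds form: C1-C5 forms, and O8-C2 forms. No bond of the drawing breaks outright. In this product the hydroxymethyl group stands on the ring carbon next to the one that carries the acetyl group, and the ring carbon with the hydrogen is the neighbour of the oxygen.

That leaves the questions the drawing cannot settle. Where along the path does the transition state lie? How far apart are the atoms of the two new bonds there? How high is the barrier? And does the path run through in one go, or does it pause on the way?

To speak of energies we need a convention: the level is B3LYP-D3(BJ)/def2-SVP in the gas phase and the energies are given in electronic energy, unless something else is named; a barrier is counted from the complex of the two partners. To speak of how much of a bond is present we need another: the bond orders are of Wiberg's kind, in the IAO basis and the charges are IAO charges.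

Let us walk from the reactant end. The place to look at is the top of the energy curve, and the things to watch there are the two gaps, from C1 to C5 and from O8 to C2. In the calculation, at 23% of the stretch of the path in which the bonds change the electronic energy at B3LYP-D3(BJ)/def2-SVP in the gas phase is 14.2 kcal/mol above the complex of the two partners, with C1-C5 at 2.29 Å (bond order 0.24), O8-C2 at 2.38 Å (0.18). As for where that leaves the saddle point, judged by how far the bond changes have come, the transition state is early.

You asked how high the hill is. On the path itself the calculation gives a barrier of 14.2 kcal/mol in electronic energy above the complex of the two partners at B3LYP-D3(BJ)/def2-SVP in the gas phase. A second energy on the same geometry yields a barrier of 16.6 kcal/mol in electronic energy above the complex of the two partners at ωB97M-V/def2-TZVP//B3LYP-D3(BJ)/def2-SVP in the gas phase.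

Next, the progress of each new bond. For the carbon-carbon bond, C1-C5 reaches half of its change at 45% of the stretch of the path in which the bonds change. For the carbon-oxygen bond, O8-C2 reaches half of its change at 57% of that stretch.

On the question of a pause, the path runs in one stage.

Finally, go on toward the product end and look once again at the same two distances, the same two bond orders and the energy. There, at 75% of the stretch of the path in which the bonds change the electronic energy at B3LYP-D3(BJ)/def2-SVP in the gas phase is 34.8 kcal/mol below the complex of the two partners, with C1-C5 at 1.62 Å (bond order 1.00), O8-C2 at 1.82 Å (0.78).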